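`O=c1o[cH:2][cH:6][cH:7][cH:9]1.C/[CH:8]=[CH:4]/[N+](=O)[O-]>>C[C@H:8]1[C@H:2]2OC(=O)[C@H:9]([CH:7]=[CH:6]2)[C@@H:4]1[N+](=O)[O-]`

`O=c1o[cH:2][cH:6][cH:7][cH:9]1.C/[CH:4]=[CH:8]/C>>C[C@@H:4]1[C@H:9]2C(=O)O[C@H:2]([CH:6]=[CH:7]2)[C@H:8]1C`

Each of the two reactions drawn here, read from left to right, is a Diels-Alder reaction of a 2-pyrone with an alkene.

One swap separates the two drawings: C4 of the alkene carries a nitro group in the nitro member and a methyl group in the methyl member. Everything else around the reacting atoms is shared. The diene in both is the same pyrone, a six-membered lactone ring: the ring oxygen is bonded to C2, then come C6, C7 and C9, and the carbonyl carbon closes the ring back to that oxygen. As drawn, its double bonds are C6-C2 and C9-C7. The partner in the nitro member is a three-carbon trans alkene with its double bond at C4-C8 and a methyl group on C8. The partner in the methyl member is a four-carbon trans alkene with the same C4-C8 double bond and a methyl group on each of those two carbons. Two bonds form, C9-C4 and C2-C8, and none breaks. C6-C2, C9-C7 and C4-C8 each drop to a single bond, and C7-C6 rises to a double bond. C4 gains a bond, so the changed group sits directly on a reacting atom. Each product is a bridged bicyclic lactone: bridgeheads C2 and C9 are linked through C6 and C7, through C8 and C4, and through the lactone's oxygen and carbonyl carbon. The nitro member's product has its nitro group on C4 and a methyl group on C8; the methyl member's product has a methyl group on each.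

The level and the medium stay the same throughout: B3LYP-D3(BJ)/def2-SVP, in the gas phase; the geometries come from B3LYP-D3(BJ)/def2-SVP for both kinds of energy, the harmonic frequencies from the same level; both members' barriers are counted from the separated molecules; at 1.0 kcal/mol or less a gap counts as too close to call; the free energies are for 298.15 K, each molecule taken as an ideal gas at 1 atm; from two separated molecules a barrier in free energy also counts the free motion that is lost when the two move as one at the saddle point, which the electronic energy leaves out.

The nitro member's barrier stands at 14.2 kcal/mol and the methyl member's at 17.9 kcal/mol in electronic energy; between the two lies a gap of 3.7 kcal/mol, the nitro member being the lower.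

In free energy, the nitro member has a barrier of 29.7 kcal/mol and the methyl member one of 32.6 kcal/mol: the nitro member has the lower barrier, by 2.9 kcal/mol.

The change from electronic energy to free energy moves the nitro member's barrier by +15.5 kcal/mol and the methyl member's by +14.7 kcal/mol; the methyl member's barrier less the nitro member's makes a gap of +3.7 kcal/mol before the change and of +2.9 kcal/mol after, a move of 0.8 kcal/mol.

Among 183 counted pairs that 132 reactions of the class form, a barrier's move has a median size of 15.0 kcal/mol, a gap's move one of 0.4 kcal/mol, and eight of ten gaps move by no more than 0.7 kcal/mol; the order that is called in electronic energy, in 132 pairs, stands in free energy in 119, is turned round in 1 and is too close to call in 12; this pair is among those counted.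

When a further pair of the class is taken up, carry the gap over from electronic energy to free energy unchanged and allow 0.7 kcal/mol, which covers eight cases of ten; the barriers themselves move at least twice as far: 15.0 kcal/mol in the median against 0.4 kcal/mol; how true the harmonic treatment is lies outside these numbers.

This pair's own move of the gap, 0.8 kcal/mol, lies beyond the 0.7 kcal/mol that covers eight cases of ten; the nitro member has the lower barrier in electronic energy and in free energy alike: the order holds.

How often such an estimate holds was counted on some computed cases of the class; for further cases it may hold less often.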